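In `C[c:1]1[cH:9][c:6](O)[nH][c:7]1C` a five-membered ring holds one nitrogen and four carbons. C6 carries the hydroxyl group and is bonded to the ring nitrogen; C7, on the other side of that nitrogen, carries a methyl group. C1, the neighbour of C7, carries the second methyl group, and C9 between C1 and C6 bears a hydrogen. With labels the step is `C[c:1]1[cH:9][c:6](O)[nH][c:7]1C>>C[C:1]1=[CH:9][C:6]2(O)N[C:7]12C`. C6 and C7 are both joined to the nitrogen, so a bond across the ring between them closes a three-membered ring on the nitrogen side and a four-membered ring on the carbon side. In the product `C[C:1]1=[CH:9][C:6]2(O)N[C:7]12C` the C6-C7 bond forms, and C1-C9 is drawn as the one remaining double bond, while the bonds from C6 to C9 and from C7 to C1 are drawn single.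

How high is the saddle point of this ring closure above the reactant, and how far does that number depend on the level that evaluates it? Only one optimisation of the saddle point and of the minima on both sides was carried out; every other level is a single point on those geometries. As a convention, the level is B3LYP-D3(BJ)/def2-SVP in the gas phase and the energies are given in electronic energy, unless something else is named; a barrier is counted from the minimum at the reactant end of the path.

At the geometry's own level the climb is a barrier in electronic energy above the minimum at the reactant end of the path at B3LYP-D3(BJ)/def2-SVP in the gas phase that comes to 95.1 kcal/mol. The single points begin with a barrier in electronic energy above the minimum at the reactant end of the path at B3LYP/def2-SVP//B3LYP-D3(BJ)/def2-SVP in the gas phase that comes to 95.2 kcal/mol. Next comes a barrier in electronic energy above the minimum at the reactant end of the path at M06-2X/def2-TZVP//B3LYP-D3(BJ)/def2-SVP in the gas phase that comes to 93.0 kcal/mol. The remaining level yields a barrier in electronic energy above the minimum at the reactant end of the path at ωB97M-V/def2-TZVP//B3LYP-D3(BJ)/def2-SVP in the gas phase that comes to 91.9 kcal/mol.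

What separates the two ends of the path? The calculation finds a reaction energy in electronic energy between the minima at the two ends of the path at B3LYP-D3(BJ)/def2-SVP in the gas phase that comes to 76.2 kcal/mol. The single points start with a reaction energy in electronic energy between the minima at the two ends of the path at B3LYP/def2-SVP//B3LYP-D3(BJ)/def2-SVP in the gas phase that comes to 75.8 kcal/mol. They continue with a reaction energy in electronic energy between the minima at the two ends of the path at M06-2X/def2-TZVP//B3LYP-D3(BJ)/def2-SVP in the gas phase that comes to 70.6 kcal/mol. The series closes with a reaction energy in electronic energy between the minima at the two ends of the path at ωB97M-V/def2-TZVP//B3LYP-D3(BJ)/def2-SVP in the gas phase that comes to 69.3 kcal/mol.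

Now the shifts of the barrier, in the same order of levels. Set against B3LYP-D3(BJ)/def2-SVP, B3LYP/def2-SVP//B3LYP-D3(BJ)/def2-SVP moves the barrier, counted from the minimum at the reactant end of the path, by 0.1 kcal/mol, which counts as about the same, both in electronic energy in the gas phase. Set against B3LYP-D3(BJ)/def2-SVP, M06-2X/def2-TZVP//B3LYP-D3(BJ)/def2-SVP lowers the barrier, counted from the minimum at the reactant end of the path, by 2.1 kcal/mol, both in electronic energy in the gas phase. Set against B3LYP-D3(BJ)/def2-SVP, ωB97M-V/def2-TZVP//B3LYP-D3(BJ)/def2-SVP lowers the barrier, counted from the minimum at the reactant end of the path, by 3.2 kcal/mol, both in electronic energy in the gas phase.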